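The bonds to sort out in `c1([c:4]c(N(C(=O)c2c3cc(OC)ccc3n(C(=O)C)c2)C[CH:7]=[CH2:9])c(F)c(-c2cnn(C)c2)c1)C(OC(C)(C)C)=O>>O(c1cc2c(cc1)n(cc2C(N1c2c(c(-c3cnn(C)c3)cc([c:4]2[CH2:9][CH:7]C1)C(=O)OC(C)(C)C)F)=O)C(C)=O)C` are C9-C4, which forms, and C9-C7, which becomes single. Nothing is drawn as breaking outright. As drawn, the step is a closure of a six-membered ring by an aryl radical at an allyl group.

In the reactant, C4 is the ring carbon with the unpaired electron. Its two ring neighbours are the carbon bearing the tert-butyl ester group and the carbon bearing the amide nitrogen. That nitrogen also carries the indole carbonyl group and the allyl group, whose methylene carbon is joined to C7. C9 is the terminal carbon of the allyl group. In the product, C7 carries the unpaired electron and C9 is bonded to both C7 and C4.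

How long is C9-C4 at the saddle, and what length does C9-C7 have there? The optimised transition state shows C9-C4 measuring 2.41 Å at the saddle, alongside C9-C7 measuring 1.34 Å in the transition state. For comparison, the drawn double bond has C9-C7 of length 1.32 Å in the path's first minimum, and the drawn single bond has C9-C7 of length 1.49 Å at the path's product end. The new bond in the product shows C9-C4 of length 1.51 Å in the path's last minimum.

How large is the barrier, and where does the step finish? For the energies, numbers mean gas-phase free energy (298 K, 1 atm, Grimme's treatment of low modes), counted from the reactant-side minimum. Behind the energies and structures stands OrbMol v2, which is a neural network potential. The calculation returns a barrier of 2.5 kcal/mol for this closure. For the whole step, the computed result is a reaction energy of -38.0 kcal/mol between the two end minima. The path was followed from a single starting conformer. The potential was trained to match ωB97M-V with def2-TZVPD.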